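Take a look at this step with me: `C[N-:7][N+:8]#[C:3]C(F)(F)F.CC(C)O[CH:2]=[CH2:4]>>CC(C)O[C@H:2]1[N:7](C)[N:8]=[C:3](C(F)(F)F)[CH2:4]1`. The forecaster thought at once of polarity: these two molecules should complement each other electronically. The step drawn here, read from left to right, is a 1,3-dipolar cycloaddition of a nitrile imine to an alkene. Partner A is `C[N-:7][N+:8]#[C:3]C(F)(F)F`, which bears C3, N7 and N8, and partner B is `[CH2:4]=[CH:2]OC(C)C`, which bears C2 and C4.

You have only the drawing at this stage, so keep your eye on the structures. C3 carries the trifluoromethyl group, N7 carries a methyl group, and C2 carries the oxygen of the isopropoxy group. C4 is the terminal methylene carbon. Two bonds form, C3-C4 and N7-C2, and a ring of five atoms closes.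

What did the forecaster make of those groups? The forecaster reasoned that the trifluoromethyl group would pull density out of partner A and leave C3 as the electrophilic end. It reasoned that the isopropoxy group would push density into partner B and make C4 the nucleophilic end. The forecaster assumed that oxygen lone pairs would stabilise the positive character building on C2. The forecaster argued that such a matched pairing should give a low barrier, and it guessed a definite height above the complex of the two partners.

And the two new bonds? The forecaster reasoned that C3-C4 should be the shorter one at the transition state because it joins the most electrophilic and the most nucleophilic centres. N7-C2 was expected to trail because C2 would be a stabilised centre and N7 would be the less reactive, methylated end. Where on the path should the transition state sit? The forecaster concluded that a low barrier and one bond barely begun should put it early, on the reactant side.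

Keep those expectations in mind, and now open the calculation. It locates a transition state with a single imaginary frequency of 267i cm-1. The path has a single stage. What motion does that mode carry? Of the stretching of the two forming bonds in the imaginary mode, C3-C4 makes up 86%.

Now you can measure the new bonds. The optimised structure has C3-C4 measuring 2.28 Å at the transition state. The forecast of 2.12 Å for C3-C4 is 0.16 Å shorter than the calculated value. For the other new bond you read N7-C2 measuring 2.77 Å. The forecast of 2.58 Å for N7-C2 is 0.19 Å shorter than the calculated value. For scale, the finished ring has C3-C4 measuring 1.51 Å at the product end of the path and N7-C2 measuring 1.47 Å.

Lengths are one ruler, and you can use a second. Bond orders are Wiberg bond orders in the IAO basis, at B3LYP-D3(BJ)/def2-SVP. How far have the new bonds come? The computed structure shows C3-C4 with a bond order of 0.25 at the transition state and N7-C2 with a bond order of 0.10. On average the two forming bonds stand at 18% of their change in bond order. Bonds already present in the partners show C3-N8 with a bond order of 1.93 and C4-C2 with a bond order of 1.61. On the look of the transition state, the blind forecast that the transition state would be early holds: the transition state is early.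

Turn next to the frontier orbitals. Which pair stands closer? Partner B offers the HOMO of partner B at -6.2 eV at B3LYP-D3(BJ)/def2-SVP, and partner A offers the LUMO of partner A at -1.4 eV at B3LYP-D3(BJ)/def2-SVP. The gap from the HOMO of partner A to the LUMO of partner B at B3LYP-D3(BJ)/def2-SVP, 7.9 eV, is larger than the gap from the HOMO of partner B to the LUMO of partner A at B3LYP-D3(BJ)/def2-SVP, 4.8 eV.

That leaves the energies, and you need the conventions for them. Here, the level is ωB97M-V/def2-TZVP//B3LYP-D3(BJ)/def2-SVP in the gas phase, the energies are given in electronic energy and a barrier is counted from the complex of the two partners, unless something else is named. What does it cost to bend the two partners into their shapes at the saddle point? The electronic distortion energy of partner A at B3LYP-D3(BJ)/def2-SVP in the gas phase, 11.2 kcal/mol, is larger than that of partner B, 2.7 kcal/mol. Against that cost stands an electronic interaction energy of -14.2 kcal/mol between the two distorted partners at the transition state at B3LYP-D3(BJ)/def2-SVP in the gas phase.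

How does the whole step end? The path closes with a reaction energy of -69.6 kcal/mol in electronic energy between the minima at the two ends of the path at ωB97M-V/def2-TZVP//B3LYP-D3(BJ)/def2-SVP in the gas phase. And how high is the pass on the way there? The calculation arrives at a 10.7 kcal/mol barrier in electronic energy above the complex of the two partners at ωB97M-V/def2-TZVP//B3LYP-D3(BJ)/def2-SVP in the gas phase. The blind forecast of 9.5 kcal/mol for the barrier in electronic energy above the complex of the two partners at ωB97M-V/def2-TZVP//B3LYP-D3(BJ)/def2-SVP in the gas phase lies 1.2 kcal/mol under the calculated value and counts as a hit.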